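Two reactions are drawn: `[H]/N=C(/C)[C:4]([OH:11])([CH:8]=[O:14])[CH3:9]>>[H]/N=C(/C)[C:4](=[O:11])[CH:8]([OH:14])[CH3:9]`, the first reaction, and `C[C:3](=[C:13](N)N)[C@H:6](C)[OH:10]>>C/[C:3]([C:13](N)(N)[OH:10])=[CH:6]\C`, the second reaction. How close together do the barriers lie for the methyl shift in the hydroxy aldehyde and the hydroxyl shift in the allylic alcohol?

The first reaction starts from a hydroxy aldehyde. At its heart stands C4, which bears four groups and no hydrogen: the hydroxyl group made of O11 and H11, the aldehyde group made of C8 and O14, the methyl group C9, and an imine carbon. The imine carbon in turn carries a methyl group of its own and a nitrogen with a hydrogen on it; these atoms carry no labels and look the same on both sides of the arrow. Apart from H11, the hydrogens of the molecule sit on the two methyl groups, on the aldehyde carbon C8 and on the imine nitrogen. Two bonds form and two break. C9-C4 breaks and C8-C9 forms, which carries the methyl group from C4 across to its neighbour C8. O11-H11 breaks and O14-H11 forms, which hands H11 from one oxygen to the other. C4-O11 rises to a double bond, and C8-O14 drops to a single bond. The product has a ketone group at C4, flanked by the imine carbon and C8, and C8 has become an alcohol carbon bearing its hydrogen, the methyl group C9 and the hydroxyl group made of O14 and the former H11. The aldehyde group is gone. At the transition state the reacting atoms form a ring of six atoms.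

The second reaction starts from an allylic alcohol in which C3 and C13 share a carbon-carbon double bond. C13 bears two amino groups, C3 bears a methyl group, and C6, bonded to C3, bears a hydrogen, a methyl group and the hydroxyl group with its oxygen O10. C6 is drawn with a defined configuration. The hydrogens of this molecule sit on the two methyl groups, the two amino groups, C6 and O10. One bond forms and one breaks: C13-O10 forms and C6-O10 breaks. C13-C3 drops to a single bond, and C6-C3 rises to a double bond. The hydroxyl group thus travels from C6 to C13, over C3, and O10 keeps its hydrogen. The product carries two amino groups and the hydroxyl group on the one carbon C13, and its double bond joins C3 and C6. C3, C6, C13 and O10 are the reacting atoms, and at the transition state they form a ring of four atoms.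

Side by side, both drawings show a group crossing from one carbon to another while a double bond changes place. In the hydroxy aldehyde the methyl group crosses to the neighbouring carbon, and a hydrogen crosses between the two oxygen atoms in the same step. In the allylic alcohol the hydroxyl group crosses to a carbon two bonds away, and each bond that changes joins two heavy atoms. The groups outside the change differ as well: an imine group beside the reacting carbons in the hydroxy aldehyde, two amino groups on a reacting carbon in the allylic alcohol. The hydroxy aldehyde holds two oxygen atoms and one nitrogen atom, the allylic alcohol one oxygen atom and two nitrogen atoms, and each holds five carbon atoms.

Across the methyl shift and the hydroxyl shift, one or more of the bonds that form or break in the first reaction end at a hydrogen atom, in the second reaction none does; both start from one molecule and end as one; the two are paired because their electronic barriers lie within 5.0 kcal/mol, their heavy atoms within three, they share no molecule and are not of one class. Each barrier is counted from the minimum at the reactant end of the path; all stand at ωB97M-V/def2-TZVP on geometries from B3LYP-D3(BJ)/def2-SVP in the gas phase. A frequency calculation at B3LYP-D3(BJ)/def2-SVP gives the zero-point and thermal terms; the temperature is 298.15 K. The first reaction's barrier in kcal/mol: electronic energy 48.3; with zero-point energy 46.0; enthalpy 45.8; free energy (harmonic, 1 atm) 46.0; free energy (low modes after Grimme, 1 M) 46.0. The barrier of the second reaction, kind by kind, in kcal/mol: 49.1 (electronic energy), 45.9 (with zero-point energy), 46.3 (enthalpy), 45.9 (free energy, harmonic, 1 atm), 45.5 (free energy, low modes after Grimme, 1 M). Moving the standard state from 1 atm to 1 M leaves both free-energy barriers as they are: in each reaction one species goes in and one saddle point comes out. Apart from the standard state, the last step moves the first reaction's barrier by 0.0 and the second's by -0.4 kcal/mol: the low modes' treatment after Grimme.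

In electronic energy and in free energy (low modes after Grimme, 1 M) alike the two barriers lie within 1.0 kcal/mol of each other. Zero-point energy gives +0.9, the step to enthalpy -0.6, the step to free energy +0.6 and the last step +0.4 kcal/mol to the first reaction's barrier less the second's: in sum +1.3 kcal/mol, from -0.8 kcal/mol in electronic energy to +0.5 kcal/mol in free energy (low modes after Grimme, 1 M); a plus raises the first reaction's barrier against the second's. The largest of the four parts is that of zero-point energy; among pairs of this kind (a hydrogen at the changing bonds in one reaction alone; both from one molecule to one) chosen as this one is, computed alike, in which one step leads at all, it is that step in 74 of every 100; what zero-point energy gives, the step to enthalpy takes back in part. Adding zero-point energy moves the second reaction's barrier by -3.2 and the first reaction's by -2.3 kcal/mol: the second reaction's step is the lower.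

In the hydroxy aldehyde, O11-H11 sits in the hydroxyl group on C4, right beside the aldehyde carbon C8. The drawings show nine bonds to hydrogen at the start of the first reaction and twelve at the start of the second. Above 2,500 cm-1 the first reaction has nine modes in the reactant and eight at the saddle point, the second twelve and twelve; in both the first count equals the number of bonds to hydrogen atoms; in the first reaction one bond to hydrogen breaks, O11-H11, and one such mode is missing at the saddle point; in the second reaction none breaks and none is missing. The modes above 2,500 cm-1 move the first reaction's barrier by -5.0 and the second's by +0.6 kcal/mol: the first reaction's part is the lower; all other modes together move the first's by +2.7 and the second's by -3.8 kcal/mol. The second reaction loses no mode above 2,500 cm-1; there all other modes together take 3.8 kcal/mol. In 79 of 100 pairs of this kind the zero-point step is the lower where a hydrogen is among the atoms whose bonds form or break; in this pair it is the other way round; here every pair of the kind is counted, whichever step leads, and only the two zero-point steps are compared.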